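Question: how high is the barrier for the ring closure `Cl[C:5]#[N+:7][O-:6].O=C(C1CC1)[CH:4]=[CH2:1]>>O=C(C1CC1)[C@@H:4]1[C:5](Cl)=[N:7][O:6][CH2:1]1`, how long are the two new bonds at its saddle point, and where on the path does that saddle point lie?

The forecaster could see the two drawn molecules, the list of bonds that change, the method and the medium; it could see no computed number. To name the molecules, partner A is `[O-:6][N+:7]#[C:5]Cl`, which bears C5, O6 and N7, and partner B is `[CH2:1]=[CH:4]C(=O)C1CC1`, which bears C1 and C4. As drawn, partner A is a chain of chlorine, C5, N7 and O6, with a formal positive charge on N7 and a formal negative charge on O6. Partner B carries a vinyl group, C4 and C1, on a carbonyl carbon whose other substituent is a cyclopropyl ring; C1 is the terminal methylene carbon. In the product C5-C4 is a new bond and O6-C1 is a new bond, so a ring closes that holds C4, C5, N7, O6 and C1. The triple bond C5-N7 drops to a double bond, and the double bond C4-C1 drops to a single bond.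

The forecaster reasoned that both new bonds would form in one transition state. It expected the ketone group to bring down the empty orbital of the alkene, so that donation from the filled orbital of partner A should be the main interaction. The forecaster judged the given pairing of atoms to be the harder one of the two possible, so it expected some extra cost in the barrier. It also thought that the chlorine on C5 should make partner A very reactive, and that the barrier would therefore stay small. On geometry, the forecaster mistook the carbon end of partner A for the better donor, which in a nitrile oxide is the oxygen end, and assumed that the acyl group on C4 would steady any charge developing there. C5-C4 was therefore expected to be the shorter of the two forming bonds, and O6-C1 was expected to be the longer. The forecaster pictured both distances as still remote from their final values, and it concluded that the saddle point should come early on the path.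

Geometry comes first in the answer. At the optimised saddle point the reacting atoms form a ring of five atoms, with partner B in the s-cis arrangement. The carbon-carbon contact appears as C5-C4 measuring 2.34 Å at the transition state, against C5-C4 measuring 1.52 Å at the product end of the path. The blind forecast of 2.22 Å for C5-C4 at the transition state was 0.12 Å too short, which counts as a hit. The carbon-oxygen contact is found as O6-C1 measuring 2.27 Å, and it ends as O6-C1 measuring 1.45 Å at the product end of the path. On this second distance, the blind forecast of 2.40 Å for O6-C1 at the transition state was 0.13 Å too long, which counts as a hit. However, the guess that C5-C4 would be the shorter of the two forming bonds did not hold.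

The next question is how far the bonding has come. A note on definitions: charges are IAO charges and bond orders are Wiberg bond orders in the IAO basis, at B3LYP-D3(BJ)/def2-SVP. By that measure the bond order of C5-C4 at the transition state, 0.22, and that of O6-C1, 0.23, are about the same. Within the two partners, the saddle point has a bond order of 2.08 for C5-N7 at the transition state, a bond order of 1.63 for C4-C1 and a bond order of 1.42 for O6-N7. In terms of progress, the two forming bonds have made 24% of their change in bond order on average. As to where the saddle point lies, the blind forecast that the transition state would be early holds: the saddle point is early.

The energies remain. By convention, energies are given in enthalpy at ωB97M-V/def2-TZVP//B3LYP-D3(BJ)/def2-SVP in the gas phase, unless something else is named, and a barrier is counted from the complex of the two partners. The ring closure comes with a reaction energy of -52.3 kcal/mol in enthalpy between the minima at the two ends of the path at ωB97M-V/def2-TZVP//B3LYP-D3(BJ)/def2-SVP in the gas phase. Splitting the climb into its parts, the 13.1 kcal/mol of electronic energy to distort partner A, the 2.4 kcal/mol of electronic energy to distort partner B and the electronic interaction energy of -13.6 kcal/mol between them add up to the barrier of 1.9 kcal/mol in electronic energy above the separated molecules at B3LYP-D3(BJ)/def2-SVP in the gas phase. The quantity asked for is a barrier in enthalpy above the complex of the two partners at ωB97M-V/def2-TZVP//B3LYP-D3(BJ)/def2-SVP in the gas phase that comes to 10.3 kcal/mol. The blind forecast of 12.5 kcal/mol for the barrier in enthalpy above the complex of the two partners at ωB97M-V/def2-TZVP//B3LYP-D3(BJ)/def2-SVP in the gas phase was 2.2 kcal/mol too high.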